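`C[CH2:9][CH:2](C(N)[C:5](O)=[O:8])[OH:1]`

C2 carries the hydroxyl oxygen O1 with its hydrogen H1, and the ethyl group hangs on C2 through C9. C5 is a carboxyl carbon: it has the carbonyl oxygen O8 and a second hydroxyl group. C2 and C5 are linked through a single carbon, which bears the amino group. The step as drawn is `C[CH2:9][CH:2](C(N)[C:5](O)=[O:8])[OH:1]>>C[CH2:9][C:5](O)(C(N)[CH:2]=[O:1])[OH:8]`.

Reading the two sides against each other, the ethyl group moves from C2 to C5, across the amino-bearing carbon, and H1 moves from O1 to O8. C9-C5 and O8-H1 are the two bonds that form; C2-C9 and O1-H1 are the two that break. C2-O1 rises to a double bond and C5-O8 drops to a single bond. C2 ends as an aldehyde carbon, and C5 ends with two hydroxyl groups and the ethyl group.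

The forecaster judged that moving an alkyl group across a saturated carbon would be costly, and that the proton transfer would be unable to compensate for the bonds lost before the new ones were formed. It reasoned that O8 would pull H1 toward itself once C5 began to pyramidalise, so O8-H1 should change before O1-H1. The forecaster pictured the transition state as a bridged structure close to the product, so it should be late. The forecaster concluded that the path would run in two stages, with heavy-atom migration coming first and the rest of the proton transfer behind it.

Convention for these notes: barriers are counted from the minimum at the reactant end of the path; unless something else is named they are given in electronic energy, in the gas phase, at B3LYP-D3(BJ)/def2-SVP. For the bonds, by bond order is meant the Wiberg bond order in the IAO basis, by charge the IAO charge.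

The atoms to watch are C9, O8 and H1: 26% into the stretch of the path in which the bonds change, the electronic energy at B3LYP-D3(BJ)/def2-SVP in the gas phase stands at 45.2 kcal/mol above the minimum at the reactant end of the path; C9-C5 is 2.44 Å long (bond order 0.05), O8-H1 is 1.54 Å long (0.16), C2-C9 is 2.02 Å long (0.78), O1-H1 is 0.99 Å long (0.71).

Where does the transition state lie? The transition state comes at 51% of the stretch of the path in which the bonds change. The blind forecast that the transition state would be late holds: judged by how far the bond changes have come at the transition state, 62% on average (under 40% early, over 60% late), the transition state is late; the per cent of the stretch says where it lies on the way, which is another measure.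

How high does the path go? The calculation gives a barrier of 76.0 kcal/mol in electronic energy above the minimum at the reactant end of the path at ωB97M-V/def2-TZVP//B3LYP-D3(BJ)/def2-SVP in the gas phase. The path itself has a barrier of 70.0 kcal/mol in electronic energy above the minimum at the reactant end of the path at B3LYP-D3(BJ)/def2-SVP in the gas phase. The blind forecast of 65.0 kcal/mol for the barrier in electronic energy above the minimum at the reactant end of the path at B3LYP-D3(BJ)/def2-SVP in the gas phase lies 5.0 kcal/mol under the calculated value.

Do the bonds change together or one after the other? Along the path O1-H1 changes before C9-C5, and along the path C9-C5 lags behind O8-H1. The forecast that heavy-atom migration would come first therefore does not hold for the forming bond C9-C5. Concerning the two bonds to H1, the blind forecast that O8-H1 would change before O1-H1 along the path does not hold: along the path O1-H1 and O8-H1 change together. The forecast that the path would run in two stages does not hold: along the path the bonds change in one stage.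

Back to C9-C5 and O1-H1: 98% into the stretch of the path in which the bonds change, the electronic energy at B3LYP-D3(BJ)/def2-SVP in the gas phase stands at 41.1 kcal/mol above the minimum at the reactant end of the path; C9-C5 is 1.78 Å long (bond order 0.85), O8-H1 is 0.98 Å long (0.77), C2-C9 is 2.50 Å long (0.03), O1-H1 is 1.74 Å long (0.09).

The point at 98% of that stretch is not the path's end: its energy stands 28.3 kcal/mol above the minimum at the product end of the path. Next comes a reaction energy in electronic energy between the minima at the two ends of the path at B3LYP-D3(BJ)/def2-SVP in the gas phase that comes to 12.8 kcal/mol.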